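Notes for later, this step: `[cH:10]1[cH:5][n:1][n:9][cH:11][n:8]1.CC(C)(C)C(=O)[CH:4]=[CH2:3]>>CC(C)(C)C(=O)[C@@H:4]1[C@H:11]2[N:9]=[N:1][C@H:5]([CH:10]=[N:8]2)[CH2:3]1`.

The forecaster thought that the six-membered ring with its three nitrogens would be strongly electron-poor, and it reasoned that the ketone-bearing alkene would be electron-poor too.

As drawn, from left to right, this step is a Diels-Alder reaction of an azine with an alkene.

Partner A is `[cH:10]1[cH:5][n:1][n:9][cH:11][n:8]1`, which bears N1, C5, N8, N9, C10 and C11, and partner B is `[CH2:3]=[CH:4]C(=O)C(C)(C)C`, which bears C3 and C4.

Reading the drawing: in partner A, C11 stands between N8 and N9, and C5 is joined to N1 and C10. In partner B, C3 is the terminal methylene carbon, and C4 carries the carbonyl group with its tert-butyl group. Two bonds form, C5-C3 and C11-C4. In the product C5 and C11 are the bridgeheads of a bicyclic skeleton, and the bridges between them run through N1 and N9, through C10 and N8, and through C3 and C4. As drawn, N1-N9 rises to a double bond, C10-N8 rises to a double bond and C3-C4 drops to a single bond. In the transition state here, the ketone's carbonyl group is s-cis to the reacting C3-C4 double bond.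

The forecaster reasoned that neither partner would donate well. It reasoned that the orbital match would be mediocre. That should push the barrier up for a step joining two molecules, and the lost translational and rotational freedom should add to the free-energy cost.

The forecaster expected C5-C3 to be the shorter forming bond and C11-C4 the longer one. It mistook C3 for the more nucleophilic end of the alkene, though this β carbon of the enone is the electrophilic end. It thought that C5 would pair with C3 and that a single neighbouring nitrogen would mark C5 off from C11. It argued that C11 would sit between two nitrogens and that the acyl group would shield its partner C4. The forecaster pictured both forming bonds as still unfinished and the ring as only partly distorted. It concluded that the transition state would be central.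

Now the calculation. Unless something else is named, an energy here is a free energy (harmonic, 1 M) at ωB97M-V/def2-TZVP on geometries from B3LYP-D3(BJ)/def2-SVP in the gas phase, and a barrier is counted from the complex of the two partners.

Frontier orbitals come next in these notes. The calculation places the HOMO of partner A at -6.6 eV at B3LYP-D3(BJ)/def2-SVP and the LUMO of partner A at -2.3 eV at B3LYP-D3(BJ)/def2-SVP. Partner B comes with the HOMO of partner B at -6.8 eV at B3LYP-D3(BJ)/def2-SVP and the LUMO of partner B at -1.7 eV at B3LYP-D3(BJ)/def2-SVP. Across the two partners, the gap from the HOMO of partner A to the LUMO of partner B at B3LYP-D3(BJ)/def2-SVP, 5.0 eV, is larger than the gap from the HOMO of partner B to the LUMO of partner A at B3LYP-D3(BJ)/def2-SVP, 4.5 eV.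

How high is the climb from the complex?

Keeping the structures of the saddle point and of the minima on both sides as B3LYP-D3(BJ)/def2-SVP gave them, the barrier in free energy (harmonic, 1 M) above the complex of the two partners in the gas phase is 26.5 kcal/mol at B3LYP-D3(BJ)/def2-SVP, 28.6 kcal/mol at B3LYP-D3(BJ)/def2-TZVP, 27.5 kcal/mol at M06-2X/def2-TZVP, 30.5 kcal/mol at ωB97X-D/def2-TZVP and 28.3 kcal/mol at ωB97M-V/def2-TZVP.

The blind forecast of 30.0 kcal/mol for the barrier in free energy (harmonic, 1 M) above the complex of the two partners at ωB97M-V/def2-TZVP//B3LYP-D3(BJ)/def2-SVP in the gas phase lies 1.7 kcal/mol over the calculated value and counts as a hit.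

Over the whole step there is a reaction energy in free energy (harmonic, 1 M) between the minima at the two ends of the path at ωB97M-V/def2-TZVP//B3LYP-D3(BJ)/def2-SVP in the gas phase that comes to -4.3 kcal/mol. Along the path the bonds change in one stage.

What does reaching the saddle point cost each partner? The electronic distortion energy of partner A at B3LYP-D3(BJ)/def2-SVP in the gas phase, 23.0 kcal/mol, is larger than that of partner B, 11.6 kcal/mol. On the other side stands an electronic interaction energy of -21.6 kcal/mol between the two distorted partners at the transition state at B3LYP-D3(BJ)/def2-SVP in the gas phase.

Now the geometry of the saddle point. The optimised structure has C5-C3 at 2.03 Å at the transition state.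

The forecast of 2.20 Å for C5-C3 is 0.17 Å longer than the calculated value.

The other forming bond appears as C11-C4 at 2.24 Å.

The forecast of 2.45 Å for C11-C4 is 0.21 Å longer than the calculated value.

The adduct has C5-C3 at 1.56 Å at the product end of the path and C11-C4 at 1.57 Å.

A word on convention for the remaining numbers: the charges are IAO charges and the bond orders are of Wiberg's kind, in the IAO basis, at B3LYP-D3(BJ)/def2-SVP.

On the movement of electrons between the molecules, partner B has given up 0.04 e of charge at the transition state, and partner A has taken up 0.04 e of charge at the transition state.

The forming bonds carry a bond order of 0.46 for C5-C3 at the transition state and a bond order of 0.33 for C11-C4. For the ring, the calculation has a bond order of 1.65 for N1-N9 and a bond order of 1.61 for C10-N8. Beside them stand a bond order of 1.20 for C5-N1, a bond order of 1.22 for N9-C11 and a bond order of 1.19 for C10-C5. Then come a bond order of 1.27 for C11-N8 and a bond order of 1.42 for C3-C4.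

How far have the forming bonds come? C5-C3 has covered 49% of the way to its product bond order, and C11-C4 has covered 36% of the way to its product bond order. The two forming bonds have made 42% of their change in bond order on average. The same structure has a synchronicity of 0.85 at the transition state.

On where the saddle point sits along the path: the blind forecast that the transition state would be central holds: the saddle point is central.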